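`Clc1ccc([C:8]#[N+:2][S-:7])cc1.C[C:5](C)=[CH2:6]`

You have two bonds to make, C8-C6 and S7-C5, and two multiple bonds to reduce, C8-N2 and C6-C5, in the reaction as drawn: `Clc1ccc([C:8]#[N+:2][S-:7])cc1.C[C:5](C)=[CH2:6]>>C[C:5]1(C)[S:7][N:2]=[C:8](c2ccc(Cl)cc2)[CH2:6]1`. As drawn, from left to right, this step is a 1,3-dipolar cycloaddition of a nitrile sulfide to an alkene.

What are you looking at on the left? The nitrile sulfide `[S-:7][N+:2]#[C:8]c1ccc(Cl)cc1` has a chain of three atoms: C8, N2 and S7. C8 is joined to N2 by a triple bond, N2 carries the formal plus charge, and S7, the terminal atom of the chain, carries the formal minus charge. At the other end of the chain, C8 bears a benzene ring, and that ring has a chlorine atom in the position para to C8. The alkene `[CH2:6]=[C:5](C)C` has one carbon-carbon double bond, between C5 and C6. C6 is a methylene end with two hydrogens, while C5 carries two methyl groups and no hydrogen.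

Which end of the alkene meets which end of the chain? As drawn, the methylene end C6 meets the carbon C8, and the end with the methyl groups, C5, meets the sulfur S7. C8-N2 drops to a double bond, and C6-C5 drops to a single bond. N2 stays bonded to S7, and no atom leaves its old neighbours.

The product `C[C:5]1(C)[CH2:6][C:8](c2ccc(Cl)cc2)=[N:2][S:7]1` holds a new five-membered ring of S7, N2, C8, C6 and C5, and it has no formal charges. C8 now bears the chlorophenyl ring, the double bond to N2 and the ring methylene C6, and C5 bears S7, C6 and both methyl groups.

Gas phase, electronic energies, barriers from the separated molecules; the geometries come from B3LYP-D3(BJ)/def2-SVP. This step's barrier is 6.0 kcal/mol at B3LYP-D3(BJ)/def2-SVP and 8.8 kcal/mol at B3LYP-D3(BJ)/def2-TZVP: it moves by +2.8 kcal/mol. Among the 453 steps of its class computed alike the median move is +3.0 kcal/mol; between +2.2 kcal/mol and +4.1 kcal/mol lie eight of ten: this step lies inside that span. For a next step of this class computed alike: add the class's median to the barrier at B3LYP-D3(BJ)/def2-SVP and allow for 1.1 kcal/mol: so near the sum came to the barrier at B3LYP-D3(BJ)/def2-TZVP in eight of ten or more of these steps. Tried on this step: 9.0 kcal/mol expected, 8.8 kcal/mol found at B3LYP-D3(BJ)/def2-TZVP: off by 0.2 kcal/mol, inside the allowance.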